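Look first at what is drawn. The dipole `C/[N+:6]([CH2-:5])=[CH:2]/[C:3](C)=O` carries an acetyl group on C2 and a methyl group on N6, and its other end, C5, is a bare methylene. The alkene `FC(F)(F)[CH:7]=[CH2:4]` has a trifluoromethyl group on C7, and its other end, C4, is a bare methylene too. What has to happen? C2-C7 forms and C5-C4 forms, so a ring closes. You can see it in the whole reaction: `C/[N+:6]([CH2-:5])=[CH:2]/[C:3](C)=O.FC(F)(F)[CH:7]=[CH2:4]>>C[N:6]1[CH2:5][CH2:4][C@@H:7](C(F)(F)F)[C@H:2]1[C:3](C)=O`. Count the ring of the drawn product `CC(=O)[C@@H]1[C@H](C(F)(F)F)CCN1C` and you get five atoms, one of them nitrogen.

What is changed in this pair? Only the group on C7. In the second member the alkene is `O=[N+]([O-])[CH:7]=[CH2:4]`, with a nitro group on C7 in place of the trifluoromethyl group. So the group stands directly on an atom that gains a bond.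

What would you expect from the structures alone? The forecaster reasoned that the substituent on C7 would control the barrier through the empty orbital of the alkene. It reasoned that the nitro group should conjugate with the charge forming at C7, while the trifluoromethyl group would act by induction alone. The forecaster concluded that the nitro member would have the lower barrier, and it guessed the size of the gap.

Unless something else is named, an energy here is an electronic energy at ωB97M-V/def2-TZVP on geometries from B3LYP-D3(BJ)/def2-SVP in the gas phase and a barrier is counted from the separated molecules. The members are compared by their exo transition states, and the endo ones are left out. The blind forecast that the nitro member would have the lower barrier holds: the barrier in electronic energy above the separated molecules at ωB97M-V/def2-TZVP//B3LYP-D3(BJ)/def2-SVP in the gas phase for the nitro member, -0.9 kcal/mol, is lower than that for the trifluoromethyl member, 3.7 kcal/mol. On the size of the gap, the blind forecast of 6.0 kcal/mol for the gap by which the nitro member would lie below the other, both barriers taken in electronic energy above the separated molecules at ωB97M-V/def2-TZVP//B3LYP-D3(BJ)/def2-SVP in the gas phase, came out 1.4 kcal/mol too large, which counts as a hit. How do the two members stand from one to the other? In the calculation, the barrier in electronic energy above the separated molecules at ωB97M-V/def2-TZVP//B3LYP-D3(BJ)/def2-SVP in the gas phase of the trifluoromethyl member lies 4.6 kcal/mol above that of the nitro member.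

Now go to the transition states. Bond orders are Wiberg bond orders in the IAO basis, at B3LYP-D3(BJ)/def2-SVP. The varied group stands on C7. The bond to ask about next is C2-C7. In the calculation, the share of its change in bond order that C2-C7 has made at the transition state of the trifluoromethyl member, 22%, is larger than that at the transition state of the nitro member, 15%. And the other forming bond, C5-C4? The two members are about the same in the mean share of their change in bond order that the two forming bonds have made and the share of its change in bond order that C5-C4 has made, all at the transition state. Take the nitro member on its own: C5-C4 is further along than C2-C7 at the transition state of the nitro member. How evenly do the two bonds change? The synchronicity at the transition state of the nitro member, 0.64, is smaller than that at the transition state of the trifluoromethyl member, 0.80. And where on the path do you stand at these saddle points? The transition state is early in both members.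

Where does the step end? The calculation finds that the reaction energy in electronic energy between the separate, relaxed molecules of the two sides at ωB97M-V/def2-TZVP//B3LYP-D3(BJ)/def2-SVP in the gas phase for the nitro member, -58.1 kcal/mol, and that for the trifluoromethyl member, -57.8 kcal/mol, are about the same. Finally, how does the pair look at the level of the geometries themselves? The barrier in electronic energy above the separated molecules at B3LYP-D3(BJ)/def2-SVP in the gas phase for the nitro member, -7.4 kcal/mol, is lower than that for the trifluoromethyl member, -1.6 kcal/mol.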